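The question: in the step `CC(C)(C)[C:7]#[CH:8].C1CO[BH:5]O1>>CC(C)(C)/[CH:7]=[CH:8]/[B:5]1OCCO1`, which bonds change, how far has each come at the transition state, and how high is the barrier?

Partner A is `[CH:8]#[C:7]C(C)(C)C`, which bears C7 and C8, and partner B is `[BH:5]1OCCO1`, which bears H5 and B5. The frontier orbitals open the answer. For the alkyne, the calculation places the HOMO of partner A at -7.3 eV at B3LYP-D3(BJ)/def2-SVP and the LUMO of partner A at 1.3 eV at B3LYP-D3(BJ)/def2-SVP. The boron compound has the HOMO of partner B at -7.8 eV at B3LYP-D3(BJ)/def2-SVP and the LUMO of partner B at 0.8 eV at B3LYP-D3(BJ)/def2-SVP. Which pairing of an occupied with an empty orbital lies closer? Here, the gap from the HOMO of partner A to the LUMO of partner B at B3LYP-D3(BJ)/def2-SVP, 8.1 eV, is smaller than the gap from the HOMO of partner B to the LUMO of partner A at B3LYP-D3(BJ)/def2-SVP, 9.1 eV.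

As drawn, from left to right, this step is a hydroboration of an alkyne by a free monomeric borane, boron and hydrogen adding to one side over four centres.

The drawing gives the atoms their roles. C8 is the terminal alkyne carbon and keeps its own hydrogen, while C7 carries the tert-butyl group. B5 stands in a five-membered ring with two oxygens and two methylene carbons, and it carries H5. Two bonds form, C8-B5 and C7-H5, and one breaks, B5-H5. C8-C7 is a triple bond in partner A and a double bond in the product. Boron therefore ends on the terminal carbon, and H5 ends on the carbon with the tert-butyl group. Two things stay open. How long are these three bonds at the saddle point, and which of them has travelled furthest?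

The optimised saddle point has lengths of 1.74 Å for C8-B5 and 1.71 Å for C7-H5 and 1.27 Å for B5-H5 at the transition state. For comparison, partner B enters with a B5-H5 distance of 1.20 Å at the reactant end of the path, and the product has a C8-B5 distance of 1.54 Å at the product end of the path and a C7-H5 distance of 1.10 Å.

How far has each bond come in electronic terms? Here the bond orders are of Wiberg's kind, in the IAO basis and the charges are IAO charges, at B3LYP-D3(BJ)/def2-SVP. C8-B5 has made 54% of its change in bond order at the transition state. C7-H5 has made 17% of its change in bond order, and B5-H5 has made 30% of its change in bond order. At the transition state, C8-B5 is further along than C7-H5, and at the transition state, C8-B5 is further along than B5-H5. On average the three forming and breaking bonds stand at 34% of their change in bond order at the transition state, which comes with a synchronicity of 0.69 at the transition state. The transition state is early, and the path runs in one stage.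

Where does charge shift on the way to this point? At the carbon receiving the hydrogen, the path has -0.02 e on C7 at the reactant end of the path and then 0.13 e on C7 at the transition state. At boron it has 0.36 e on B5 at the reactant end of the path and then 0.34 e on B5 at the transition state.

What does it cost to bend each partner into shape? To read the energies, unless the sentence names something else, read every energy as free energy (harmonic, 1 M) at ωB97M-V/def2-TZVP on geometries from B3LYP-D3(BJ)/def2-SVP in the gas phase and every barrier as measured from the complex of the two partners. The electronic distortion energy of partner A at B3LYP-D3(BJ)/def2-SVP in the gas phase, 9.5 kcal/mol, is smaller than that of partner B, 28.5 kcal/mol. The 9.5 kcal/mol of electronic energy to distort partner A, the 28.5 kcal/mol of electronic energy to distort partner B and the electronic interaction energy of -8.9 kcal/mol between them add up to the barrier of 29.1 kcal/mol in electronic energy above the separated molecules at B3LYP-D3(BJ)/def2-SVP in the gas phase.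

How high is the step itself? The calculation arrives at a 36.5 kcal/mol barrier at ωB97M-V/def2-TZVP//B3LYP-D3(BJ)/def2-SVP in the gas phase, in free energy (harmonic, 1 M), above the complex of the two partners.

Where does the step end? The path closes with a reaction energy of -40.3 kcal/mol at ωB97M-V/def2-TZVP//B3LYP-D3(BJ)/def2-SVP in the gas phase, in free energy (harmonic, 1 M), between the minima at the two ends of the path.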